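`C[C:9]#[N+:8][S-:5].CC(=O)O[C:3]1=[CH:4]CCC1`

The bonds to be made are C9-C3 and S5-C4, and the bonds that lose order are C9-N8 and C3-C4, in the reaction `C[C:9]#[N+:8][S-:5].CC(=O)O[C:3]1=[CH:4]CCC1>>CC(=O)O[C@@:3]12CCC[C@@H:4]1[S:5][N:8]=[C:9]2C`. The step drawn here, read from left to right, is a 1,3-dipolar cycloaddition of a nitrile sulfide to an alkene. The nitrile sulfide `C[C:9]#[N+:8][S-:5]` is a chain of three reacting atoms, C9, N8 and S5, with a methyl group on C9. As drawn, C9-N8 is a triple bond, N8 carries a formal positive charge and S5 carries a formal negative charge. The alkene `CC(=O)O[C:3]1=[CH:4]CCC1` is a five-membered carbocycle whose double bond joins C3 and C4. C3 carries an acetate group through its single-bonded oxygen, and C4 carries one hydrogen. The other three ring atoms are methylene groups. C9 bonds to C3, the ring carbon with the acetate group, and S5 bonds to C4, the ring carbon with the hydrogen. In the same step, C3-C4 drops to a single bond and C9-N8 drops to a double bond. The drawn product `CC(=O)O[C@@:3]12CCC[C@@H:4]1[S:5][N:8]=[C:9]2C` carries neither formal charge. Its new five-membered ring consists of C3, C4, S5, N8 and C9, holds a sulfur-nitrogen single bond, and is fused to the original carbocycle through C3-C4. C3 now bears the acetate group, C9, C4 and a ring methylene group, while C4 bears its hydrogen, S5, C3 and a ring methylene group. Both are drawn as stereocentres. Geometries from B3LYP-D3(BJ)/def2-SVP; on them electronic energies in the gas phase, barriers from the separated molecules. This step's barrier reads 17.4 kcal/mol at B3LYP/def2-SVP and 6.5 kcal/mol at B3LYP-D3(BJ)/def2-SVP, a move by -10.9 kcal/mol. Eight of ten of the 462 steps of its class computed alike show a move between -11.5 kcal/mol and -7.5 kcal/mol, with a median of -9.6 kcal/mol: this step lies inside that span. What to allow for on a next step of this class computed alike: 2.1 kcal/mol around the barrier at B3LYP/def2-SVP with the class's median added, as in eight of ten or more of these steps. For this step the sum is 7.8 kcal/mol and the barrier at B3LYP-D3(BJ)/def2-SVP 6.5 kcal/mol: 1.3 kcal/mol apart, within the allowance; taken as it is, the barrier at B3LYP/def2-SVP misses that at B3LYP-D3(BJ)/def2-SVP by 10.9 kcal/mol; this step is one of the 462 steps counted.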